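The bonds to be made in `C[N:4]=[N+:5]=[N-:1].CC[C:2](C)=[CH2:3]>>CC[C@:2]1(C)[N:1]=[N:5][N:4](C)[CH2:3]1` are N4-C3 and N1-C2, and N4-N5 and C3-C2 each drop to a single bond. As drawn, from left to right, this step is a 1,3-dipolar cycloaddition of an azide to an alkene.

The azide is `C[N:4]=[N+:5]=[N-:1]`. Its chain of three nitrogen atoms runs from N4, which bears a methyl group, through N5, which carries a formal positive charge, to the terminal atom N1, which carries a formal negative charge. N4 is drawn double-bonded to N5, and N5 double-bonded to N1. The alkene is `CC[C:2](C)=[CH2:3]`. Its double bond C3-C2 joins two unlike carbon atoms: C3 is a methylene end with two hydrogens and no other substituent, and C2 bears a methyl group and an ethyl group and no hydrogen.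

The two ends of the azide chain meet the two ends of the alkene. N4 bonds to the methylene carbon C3, and N1 bonds to the disubstituted carbon C2. N5 stays bonded to N4 and N1 alone. N5-N1 is drawn double on both sides of the arrow. The reacting atoms N4, N5, N1, C2 and C3 form a ring of five atoms at the saddle point.

The product `CC[C@@:2]1(C)[CH2:3][N:4](C)[N:5]=[N:1]1` carries no formal charges and holds a new five-membered ring. In it, C2 bears the methyl group, the ethyl group, N1 and C3, and is a stereocentre drawn in one configuration. N4 bears its methyl group, N5 and C3.

Barriers from the separated molecules, in electronic energy, in the gas phase, on geometries optimised at B3LYP-D3(BJ)/def2-SVP. This step's barrier is 15.6 kcal/mol at B3LYP-D3(BJ)/def2-SVP and 21.8 kcal/mol at ωB97M-V/def2-TZVP: it moves by +6.2 kcal/mol. In its class, 443 steps computed alike, the same change comes to +6.3 kcal/mol in the median and to between +5.4 kcal/mol and +7.2 kcal/mol in eight of ten: this step lies inside that span. Add the class's median to a barrier at B3LYP-D3(BJ)/def2-SVP: in eight of ten or more of these steps the sum lay within 0.9 kcal/mol of the barrier at ωB97M-V/def2-TZVP; on a next step of the class allow for as much. Tried on this step: 21.9 kcal/mol expected, 21.8 kcal/mol found at ωB97M-V/def2-TZVP: off by 0.1 kcal/mol, inside the allowance.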